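Which bonds have to be made and broken in `C[C@@:8]12CC[C@@H:3]([N:4]=[N:5]1)[N:9]=[N:1]2>>C[C:8]1=[N:5][N:4]=[CH:3]CC1.[N:9]#[N:1]`? C8-N1 and N9-C3 have to break. The step drawn here, read from left to right, is a retro-Diels-Alder loss of dinitrogen from the bridged adduct of an azine and an alkene or allene. What is the reactant, then? You have a bicyclic molecule with C8 and C3 as its bridgeheads, and three bridges span them: N5 and N4 joined by a double bond, N1 and N9 joined by a double bond, and two methylene carbons. C8 carries a methyl group and C3 a hydrogen. And the product side? You count two molecules there. One is dinitrogen, made of N9 and N1: N1-N9 rises to a triple bond. The other is a six-membered ring of C8, N5, N4, C3 and the two methylene carbons. What is made in that ring? You find no bond between atoms that were apart in the reactant; the new bonding lies in pairs of atoms already joined. C8-N5 rises to a double bond, C3-N4 rises to a double bond, and N4-N5 drops to a single bond. The class is one in which one molecule becomes two; everything here is at B3LYP-D3(BJ)/def2-SVP in the gas phase, the geometries and harmonic frequencies too; for both reaction energies the reactant side's energy is taken off the product side's: a difference between the separate, relaxed molecules of the two sides. This step's reaction energy is -32.3 kcal/mol in electronic energy and -36.4 kcal/mol with zero-point energy: a correction of -4.1 kcal/mol. The correction is a change in zero-point energy, the energy that every vibration keeps even at absolute zero: two molecules made from one have fewer vibrations together than the one had. Leaving the class aside and counting all 8,144 computed steps in which one molecule becomes two, none larger than 24 non-hydrogen atoms, the corrections have their median at -3.8 kcal/mol; -5.0 kcal/mol to -2.4 kcal/mol holds four in five; so a step of no known class is estimated by its electronic reaction energy less 3.8 kcal/mol, with 1.4 kcal/mol as the margin. Within the class, over 538 counted steps, the correction has its median at -4.1 kcal/mol; -4.4 kcal/mol to -3.8 kcal/mol holds four of five; this step lies inside that range. For a further step of the class: take 4.1 kcal/mol off its electronic reaction energy to obtain the one with zero-point energy; margin 0.3 kcal/mol (how far that range reaches from its median); a margin here is on the correction alone, not on the reaction energy's own accuracy. On this step the coarser rule gives -36.1 kcal/mol against -36.4 kcal/mol computed: 0.3 kcal/mol apart, inside the coarser rule's margin of 1.4 kcal/mol. The class's rule on this step: -32.3 kcal/mol less 4.1 kcal/mol gives -36.4 kcal/mol, which is the computed value to the tenth; of the two the class's rule lands nearer.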